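`CC[C:9](C)=[N+:6]=[N-:1].FC[C:7]#[CH:8]`

I begin with what stays put. Both reactions use the same diazo compound, `CC[C:9](C)=[N+:6]=[N-:1]`. C9 carries a methyl and an ethyl group, N6 carries the formal plus charge and N1 the formal minus charge. Both partners are terminal alkynes, with a hydrogen on C8 and a substituent on C7. I write out the fluoro case: `CC[C:9](C)=[N+:6]=[N-:1].FC[C:7]#[CH:8]>>CC[C@@:9]1(C)[N:6]=[N:1][CH:8]=[C:7]1CF`. Two bonds form, C9-C7 and N1-C8. The product has a ring of five atoms: C9, N6, N1, C8 and C7. C9-N6 drops to a single bond. C7-C8 goes from triple to double.

Now the one change. The fluoro member's alkyne is `[CH:8]#[C:7]CF`: C7 carries a methylene carbon bearing fluorine. The methoxymethyl member's alkyne is `[CH:8]#[C:7]CCOC`: C7 carries a chain of two methylene carbons, ending in an oxygen with a methyl group on it. The varied group is attached directly to C7, an atom that gains a bond. C8, the other alkyne carbon, keeps its hydrogen in both.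

I have three questions. What does the swap do to the barrier? What happens at C9-C7, the new bond on the substituted carbon? What happens at N1-C8, the new bond on the other carbon?

I need an energy scale for the barrier: energies are given in electronic energy at ωB97M-V/def2-TZVP//B3LYP-D3(BJ)/def2-SVP in the gas phase and a barrier is counted from the separated molecules, unless something else is named. I take the barrier now: from the fluoro member to the methoxymethyl member the barrier in electronic energy above the separated molecules at ωB97M-V/def2-TZVP//B3LYP-D3(BJ)/def2-SVP in the gas phase goes up by 3.1 kcal/mol, from 11.2 kcal/mol to 14.3 kcal/mol.

On to the saddle points. I start at C7, where the group sits, and ask how long the new bond C9-C7 is there. The fluoro member shows C9-C7 at 2.34 Å at the transition state of the fluoro member. The methoxymethyl member shows C9-C7 at 2.31 Å at the transition state of the methoxymethyl member.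

Next I turn to N1-C8, and to how far each new bond has come. I fix the measure: by bond order is meant the Wiberg bond order in the IAO basis, at B3LYP-D3(BJ)/def2-SVP. Setting the two members side by side, the two members are about the same in the N1-C8 distance, the share of its change in bond order that C9-C7 has made and the share of its change in bond order that N1-C8 has made, all at the transition state.

Now I look inside one member. Which new bond has come further in the fluoro case? I find that at the transition state of the fluoro member, C9-C7 and N1-C8 are about equally far along.

Where on the path do the saddle points sit? In the calculation, the transition state is early in both members.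

Then the end of the step, the ring itself. For the two products, the reaction energy in electronic energy between the separate, relaxed molecules of the two sides at ωB97M-V/def2-TZVP//B3LYP-D3(BJ)/def2-SVP in the gas phase for the methoxymethyl member, -59.6 kcal/mol, is higher than that for the fluoro member, -62.3 kcal/mol.

I go back to the barriers once again. With the geometry method alone, the barrier in electronic energy above the separated molecules at B3LYP-D3(BJ)/def2-SVP in the gas phase for the fluoro member, 8.1 kcal/mol, is lower than that for the methoxymethyl member, 9.9 kcal/mol.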